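How far does the barrier of `c1cc([C:2]#[CH:8])co1.C[S:7][OH:4]>>C[S@@:7](/[CH:8]=[CH:2]/c1ccoc1)=[O:4]` depend on the kind of calculation, and what should I allow for on a next step of this class?

Let us start with the bonds: C2-H4 and C8-S7 form, and O4-H4 breaks. The step drawn here, read from left to right, is a syn addition of a sulfenic acid to an alkyne over five centres, giving the vinyl sulfoxide. The alkyne `[CH:8]#[C:2]c1ccoc1` is a furan, a ring of four carbons and one oxygen, with an ethynyl group on a ring carbon that has no bond to the ring oxygen. Within that group, C2 is the carbon bound to the ring, and C8 is the terminal carbon, bearing one hydrogen. The sulfenic acid `C[S:7][OH:4]` has a methyl group and O4 on S7, and H4 sits on O4. In the vinyl sulfoxide `C[S@:7](=[O:4])/[CH:8]=[CH:2]/c1ccoc1`, C2-C8 is a double bond in place of the triple bond. C2 bears the furan ring and the former H4, and C8 bears S7 and its original hydrogen. S7 bears the methyl group, C8 and O4, which is drawn doubly bound to sulfur and carries no hydrogen. S7 and the furan ring are drawn trans across C2-C8, and S7 is drawn as a stereocentre.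

The geometries come from B3LYP-D3(BJ)/def2-SVP; the barriers, electronic energies in the gas phase, count from the separated molecules. -0.6 kcal/mol: by so much this step's barrier moves from M06-2X/def2-TZVP, 14.6 kcal/mol, to ωB97M-V/def2-TZVP, 14.0 kcal/mol. In its class 338 steps are computed alike, median move -0.6 kcal/mol; between -1.1 kcal/mol and -0.3 kcal/mol fall eight of ten moves: this step lies inside that span. For a next step computed alike expect the barrier at ωB97M-V/def2-TZVP within 0.5 kcal/mol of its barrier at M06-2X/def2-TZVP plus the class's median: of the steps counted, eight of ten or more bear that out. Left as it stands, this step's 14.6 kcal/mol at M06-2X/def2-TZVP lies 0.6 kcal/mol from its barrier at ωB97M-V/def2-TZVP; counting the median in, the sum is 14.0 kcal/mol, the distance 0.0 kcal/mol: within the allowance. The 338 steps counted include this step.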